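`CC(C)O[C:4]1=[C:6](C(F)(F)F)[N:5](C)[C:3](=[O:9])[C:2]1=O`

The bonds to account for are N5-C3 and C3-C2, which break, and N5-C6, C3-O9, C2-C4 and C4-C6, which change their order, all in this reaction: `CC(C)O[C:4]1=[C:6](C(F)(F)F)[N:5](C)[C:3](=[O:9])[C:2]1=O>>CC(C)O[C:4](/[C:6](C(F)(F)F)=[N:5]/C)=[C:2]=O.[C-:3]#[O+:9]`. As drawn, from left to right, this step is a loss of carbon monoxide from a pyrrole-2,3-dione to an imidoylketene.

The starting material is a five-membered ring made of C2, C3, N5, C6 and C4. C2 and C3 are neighbouring ring carbons, and each carries a carbonyl oxygen, the one on C3 being O9. N5 is the ring nitrogen and bears a methyl group; it is bonded to C3 on one side and to C6 on the other. C6 bears the trifluoromethyl group and is joined by a double bond to C4, which bears an isopropoxy group through its oxygen. C4 is also bonded to C2, and that completes the ring.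

The carbonyl unit of C3 and O9 is the part that leaves. N5-C3 and C3-C2 are the two ring bonds on either side of C3, and both break. The ring opens, and C3 departs with O9 as free carbon monoxide, where C3-O9 is drawn as a triple bond in place of the double bond of the ring carbonyl.

The open-chain product is new in three places: N5-C6 rises to a double bond, the imine unit, with the methyl group on N5; C2-C4 rises to a double bond, the ketene unit, with the carbonyl oxygen on C2; and C4-C6 drops to a single bond.

Both barriers are electronic energies in the gas phase, counted from the reactant at its lowest located minimum, on geometries from B3LYP-D3(BJ)/def2-SVP. +0.2 kcal/mol: by so much this step's barrier moves from M06-2X/def2-TZVP, 49.9 kcal/mol, to ωB97M-V/def2-TZVP, 50.1 kcal/mol. Of its class 176 steps are computed alike: for them that move has a median of +0.1 kcal/mol, and eight of ten lie between -0.3 kcal/mol and +0.5 kcal/mol: this step lies inside that span. The class's median move, +0.1 kcal/mol, is small: what counts on a next step of this class computed alike is the allowance: the barrier at M06-2X/def2-TZVP with the median added came within 0.4 kcal/mol of the barrier at ωB97M-V/def2-TZVP in eight of ten or more of these steps. On this step itself 49.9 kcal/mol with the median added gives 50.0 kcal/mol, 0.1 kcal/mol from the 50.1 kcal/mol at ωB97M-V/def2-TZVP: within that allowance; without the median added the miss is 0.2 kcal/mol; this step is one of the 176 steps counted.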